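`C[B:2](C)[O:1][C:5](C1CC1)=[CH2:6].C[CH:8]=[O:7]>>C[B:2](C)[O:7][C@H:8](C)[CH2:6][C:5](C1CC1)=[O:1]`

`C[B:2](C)[O:1][C:5](CC#N)=[CH2:6].C[CH:8]=[O:7]>>C[B:2](C)[O:7][C@@H:8](C)[CH2:6][C:5](CC#N)=[O:1]`

The pair shown is made of two reactions of a single class: each time, from left to right as drawn, an aldol addition of a boron enolate to an aldehyde over a ring of six in which boron passes from the enolate's oxygen to the aldehyde's.

Both reactions share one aldehyde, whose carbonyl group is made up of C8 and O7, and one enolate core: B2, carrying two methyl groups, is bound to O1, O1 to C5, and C5 to the methylene end C6 by a double bond. The left-hand side of each reaction is two separate molecules, the boron enolate and the aldehyde. The right-hand side is one molecule, a ketone with C5 as its carbonyl carbon and a boron-bound oxygen, O7, on C8. The bond changes are the same for both members. The right-hand side has the new bonds C6-C8 and B2-O7, and O1-B2 is lost. C5-O1 rises to a double bond, C6-C5 drops to a single bond, and O7-C8 drops to a single bond. The members differ in the one group on C5, an atom whose bonds change, and that group stands on C5 on each side. In the cyclopropyl member, C5 carries a three-membered carbon ring through one of its ring carbons. In the cyanomethyl member, C5 carries a methylene carbon, and the cyano group on that carbon lies one atom removed from C5.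

The same structures, those optimised in the gas phase, are used in both media; what is compared throughout is the electronic reaction energy at B3LYP-D3(BJ)/def2-SVP; for both members the reaction energy is taken between the separate, relaxed molecules of the two sides, right-hand side less left-hand side; reaction energies are ranked with their signs, the more negative being the lower, and not ranked at 1.0 kcal/mol or less apart. Taken in the gas phase, the reaction energy is -33.1 kcal/mol in the cyclopropyl member's case and -31.1 kcal/mol in the cyanomethyl member's; the cyclopropyl member's reaction energy is the lower of the two, by 2.0 kcal/mol. In a conductor-like polarizable continuum model of acetonitrile the reaction energy of the cyclopropyl member is -31.9 kcal/mol and that of the cyanomethyl member -28.7 kcal/mol; the cyclopropyl member's reaction energy is the lower of the two, by 3.2 kcal/mol. Run the cyanomethyl member's reaction forwards and the cyclopropyl member's backwards, on paper: the energy of that exchange is the cyanomethyl member's reaction energy less the cyclopropyl member's. From the gas phase to the conductor-like model of acetonitrile, +1.2 kcal/mol is the shift of the cyclopropyl member's reaction energy and +2.4 kcal/mol that of the cyanomethyl member's: the difference goes from +2.0 kcal/mol to +3.2 kcal/mol, a change of 1.2 kcal/mol. Within the class (43 counted pairs from 38 reactions), this change of medium shifts a reaction energy by 0.8 kcal/mol and the difference within a pair by 0.5 kcal/mol, median sizes; in eight pairs out of ten the difference changes by at most 1.0 kcal/mol; ranking is possible in the gas phase for 29 pairs: in the conductor-like model of acetonitrile the ranking comes out the same in 27, opposite in none, too close to call in 2; this pair is one of the pairs counted for the class. For one more pair from the class, the difference in the gas phase serves as the estimate in the conductor-like model of acetonitrile, to within 1.0 kcal/mol eight times out of ten; the lower member stays the lower in 27 of 29 pairs that can be ranked; single reaction energies are shifted more, but less than twice as much: 0.8 kcal/mol against 0.5 kcal/mol in the median; whether the continuum model is right in itself, these counts do not say. For this pair the rule is off by 1.2 kcal/mol, a miss outside the 1.0 kcal/mol that covers eight pairs in ten; in the gas phase as in the conductor-like model of acetonitrile, the lower reaction energy belongs to the cyclopropyl member.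

How often such an estimate holds was counted on some computed cases of the class; for further cases it may hold less often.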